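`O=C[C:3]1=[CH:1][CH:8]=[CH:6][CH2:7][S:9]1>>O=C[C:3](/[CH:1]=[CH:8]\[CH:6]=[CH2:7])=[S:9]`

`COC(=O)[C:3]1=[CH:1][CH:8]=[CH:6][CH2:7][S:9]1>>COC(=O)[C:3](/[CH:1]=[CH:8]\[CH:6]=[CH2:7])=[S:9]`

One class holds both reactions shown: taken from left to right as drawn, either one is a six-electron ring opening of a 2H-thiopyran, in which the bond from sulfur to the saturated ring carbon breaks, to an open-chain thiocarbonyl compound with a cis middle double bond.

Both reactions have the same six-membered ring on the left-hand side, made up of sulfur S9 and the five carbons C3, C1, C8, C6 and C7, and both have the same changes of bonds. In that ring C7 is the saturated methylene carbon between S9 and C6. On the right-hand side of each reaction stands an open chain with S9 at one end and C7, now a terminal methylene carbon, at the other. S9-C7 is lost. S9-C3, C8-C1 and C7-C6, single bonds on the left-hand side, are double bonds on the right-hand side. C1-C3 and C6-C8, double bonds on the left-hand side, are single bonds on the right-hand side. The one group that is changed stands on C3: a formyl group in the formyl member, a methoxycarbonyl group in the methoxycarbonyl member. On the left-hand side C3 is the ring carbon between S9 and C1; on the right-hand side it is the thiocarbonyl carbon. On each side, then, the group sits directly on an atom whose bonds change.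

Gas phase and electronic energy are common to the four reaction energies; right-hand side less left-hand side, taken between the reactant and the product, each at its lowest located minimum: that is either member's reaction energy; the same structures, those optimised at B3LYP-D3(BJ)/def2-SVP, are used at both levels; a difference of 1.0 kcal/mol or less is too close to call; above that, the lower reaction energy is the more negative or less positive one.

At M06-2X/def2-TZVP the reaction energy of the formyl member is 21.5 kcal/mol and that of the methoxycarbonyl member 24.2 kcal/mol: the formyl member is lower in reaction energy by 2.7 kcal/mol.

For the reaction energy at ωB97M-V/def2-TZVP the calculation returns 22.4 kcal/mol for the formyl member and 25.3 kcal/mol for the methoxycarbonyl member; the difference comes to 2.9 kcal/mol, and the lower value belongs to the formyl member.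

Run the methoxycarbonyl member's reaction forwards and the formyl member's backwards, on paper: the energy of that exchange is the methoxycarbonyl member's reaction energy less the formyl member's.

On going from M06-2X/def2-TZVP to ωB97M-V/def2-TZVP the reaction energy of the formyl member shifts by +0.9 kcal/mol, the one of the methoxycarbonyl member by +1.1 kcal/mol; with its sign, the difference is +2.7 kcal/mol before and +2.9 kcal/mol after the change, 0.2 kcal/mol apart.

In this class, where 263 pairs of 242 reactions are counted, 0.3 kcal/mol is the median size of a difference's change, 1.4 kcal/mol that of a reaction energy's shift; in eight pairs out of ten the change is 0.5 kcal/mol or less; for the 221 pairs that can be ranked at M06-2X/def2-TZVP, the ranking at ωB97M-V/def2-TZVP is the same in 217, reversed in none and too close to call in 4; this pair is part of that count.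

If the pair is a new one of this class, the difference at M06-2X/def2-TZVP is kept as the estimate at ωB97M-V/def2-TZVP, with 0.5 kcal/mol either way covering eight cases out of ten; the ranking is kept in 217 of 221 ranked pairs; for a single reaction energy the median shift is 1.4 kcal/mol, two times the difference's 0.3 kcal/mol or more; the 0.5 kcal/mol reflects how the differences scatter, not how accurate either level is.

This pair: a change of 0.2 kcal/mol in the difference, within the 0.5 kcal/mol that covers eight pairs in ten; the formyl member stays the lower member, at M06-2X/def2-TZVP and at ωB97M-V/def2-TZVP.

How often such an estimate holds was counted on some computed cases of the class; for further cases it may hold less often.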